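`C/[N:2]=[N+:4](\C)[N-:3]C(=O)C(F)(F)F.COC(=O)[CH:9]=[CH2:1]>>COC(=O)[C@@H:9]1[N:2](C)[N:4](C)[N:3](C(=O)C(F)(F)F)[CH2:1]1`

`CC[N-:3]/[N+:4](C)=[N:2]/C.COC(=O)[CH:9]=[CH2:1]>>CC[N:3]1[N:4](C)[N:2](C)[C@@H:9](C(=O)OC)[CH2:1]1`

The two reactions shown share their class: either one, taken from left to right as drawn, is a 1,3-dipolar cycloaddition of an azimine to an alkene.

Shared by the trifluoroacetyl member and the ethyl member: the left-hand side holds two molecules. One is the alkene, with C9 double-bonded to C1 and a methoxycarbonyl group on C9. The other is the azimine, a chain of three nitrogens with N4 in the middle. N2 at one end carries a methyl group and is double-bonded to N4; N4 carries a methyl group and the formal positive charge; N3 at the other end carries the formal negative charge. The right-hand side holds one molecule, a neutral five-membered ring that runs C9, N2, N4, N3, C1 and back to C9.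

Two bonds are new on the right-hand side: N2-C9 forms and N3-C1 forms. N2-N4 drops to a single bond, and C9-C1 drops to a single bond. The formal charges on N3 and N4 are gone.

The one changed group is the substituent on N3. In the trifluoroacetyl member, N3 is bonded to the carbonyl carbon of a trifluoroacetyl group, and the three fluorines stand further off, on the next carbon. In the ethyl member, N3 is bonded to the methylene carbon of an ethyl group, with its methyl end further off. N3 takes part in a new bond, so on both sides the group sits directly on an atom whose bonds change: on the left on the charged chain end, on the right on the ring nitrogen bonded to C1 and N4.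

Which member has the lower, that is the more negative, reaction energy is said only for differences above 1.0 kcal/mol; at neither level is a structure relaxed again: reactants and products stand as optimised at B3LYP-D3(BJ)/def2-SVP; a reaction energy is, for both members, the difference between the separate, relaxed molecules of the two sides, left-hand side subtracted from right-hand side; neither the kind of energy nor the medium changes: each number is an electronic reaction energy in the gas phase.

The trifluoroacetyl member's reaction energy at B3LYP-D3(BJ)/def2-SVP amounts to -43.7 kcal/mol, the ethyl member's to -28.3 kcal/mol; the two differ by 15.4 kcal/mol, with the trifluoroacetyl member the lower.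

At ωB97M-V/def2-TZVP, -44.1 kcal/mol is computed as the reaction energy of the trifluoroacetyl member, -30.5 kcal/mol as that of the ethyl member; the difference comes to 13.6 kcal/mol, and the lower value belongs to the trifluoroacetyl member.

Run the ethyl member's reaction forwards and the trifluoroacetyl member's backwards, on paper: the energy of that exchange is the ethyl member's reaction energy less the trifluoroacetyl member's.

Putting ωB97M-V/def2-TZVP in place of B3LYP-D3(BJ)/def2-SVP shifts the trifluoroacetyl member's reaction energy by -0.4 kcal/mol and the ethyl member's by -2.2 kcal/mol; the difference reads +15.4 kcal/mol at B3LYP-D3(BJ)/def2-SVP and +13.6 kcal/mol at ωB97M-V/def2-TZVP and so changes by 1.8 kcal/mol.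

For this class the count runs over 289 pairs, which draw on 214 reactions: 0.8 kcal/mol is the median size of a difference's change, 1.4 kcal/mol that of a reaction energy's shift; in eight pairs out of ten the change is 1.4 kcal/mol or less; 224 pairs can be ranked at B3LYP-D3(BJ)/def2-SVP, and at ωB97M-V/def2-TZVP the ranking is unchanged in 203, reversed in none and lost, as too close, in 21; that count includes this pair.

If a further pair from the class is to be judged, the difference at B3LYP-D3(BJ)/def2-SVP is kept as the estimate at ωB97M-V/def2-TZVP, with 1.4 kcal/mol either way covering eight cases out of ten; in 203 of the 224 ranked pairs the lower member stays the same; for a single reaction energy the median shift is 1.4 kcal/mol, above the difference's 0.8 kcal/mol yet under two times that; the accuracy of either level is not what these counts test.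

The rule, applied to this pair, misses by 1.8 kcal/mol, outside the 1.4 kcal/mol allowed; the trifluoroacetyl member stays the lower member, at B3LYP-D3(BJ)/def2-SVP and at ωB97M-V/def2-TZVP.

How often such an estimate holds was counted on some computed cases of the class; for further cases it may hold less often.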